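`C[n:7]1[n:3][n:6][c:1](-c2ccc(-c3ccccc3)cc2)[n:4]1`

Groups at the reacting atoms first. N7 carries a methyl group, C1 carries a phenyl ring with a second phenyl ring at its para position, and N3, N6 and N4 carry no group at all. The step as drawn: `C[n:7]1[n:3][n:6][c:1](-c2ccc(-c3ccccc3)cc2)[n:4]1>>C[N-:7][N+:4]#[C:1]c1ccc(-c2ccccc2)cc1.[N:3]#[N:6]`. The step drawn here, read from left to right, is a loss of dinitrogen from a 2-substituted tetrazole to a nitrile imine.

The reactant's ring is a tetrazole: five atoms, four of them nitrogen and one carbon. Reading round it gives N7, N3, N6, C1, N4 and back to N7, and it is drawn aromatic and uncharged. N4 is the ring atom that lies between C1 and N7, while N3 and N6 are the neighbouring pair on the other side. The product side has two molecules. One is dinitrogen, made of N3 and N6 alone, with N3-N6 drawn as a triple bond. The other is the nitrile imine, an open chain: the methyl group on N7, which has a formal negative charge, then N4 with a formal positive charge, then C1, which holds the pair of phenyl rings. C1-N4 is drawn as a triple bond in this molecule. The two formal charges cancel within it, and the molecule as a whole is neutral. Two bonds break, C1-N6 and N7-N3, and both are ring bonds. With them gone, the ring is open. No bond forms between atoms that were unbonded in the reactant.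

All energies are electronic energies in the gas phase; a reaction energy is the difference between the separate, relaxed molecules of the two sides; one set of geometries, optimised at B3LYP-D3(BJ)/def2-SVP, serves both levels. This step's reaction energy is 28.1 kcal/mol at B3LYP-D3(BJ)/def2-SVP and 20.5 kcal/mol at B3LYP-D3(BJ)/def2-TZVP: a shift of -7.6 kcal/mol. Over 274 counted steps of this class, the shift has its median at -7.1 kcal/mol; -7.6 kcal/mol to -6.4 kcal/mol holds eight of ten; among those counted, this step lies at the lower end of that span. As to a further step of the class, take 7.1 kcal/mol off the value at B3LYP-D3(BJ)/def2-SVP, and the result estimates its reaction energy at B3LYP-D3(BJ)/def2-TZVP, give or take 0.7 kcal/mol, that span's farthest reach from its median; the margin tells how well the one level can stand in for the other in this class, not how accurate either is. Worked on this step, 28.1 kcal/mol less 7.1 kcal/mol makes 21.0 kcal/mol, where B3LYP-D3(BJ)/def2-TZVP gives 20.5 kcal/mol, a gap of 0.5 kcal/mol, inside the margin.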